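`C=CC[N+:2](=[CH2:6])[O-:8].CCO[C:9]#[CH:1]`

The ring of atoms in which the bonds change has five members at the transition state: N2, C6, C1, C9 and O8, as labelled in `C=CC[N+:2](=[CH2:6])[O-:8].CCO[C:9]#[CH:1]>>C=CC[N:2]1[CH2:6][CH:1]=[C:9](OCC)[O:8]1`. The step drawn here, read from left to right, is a 1,3-dipolar cycloaddition of a nitrone to an alkyne.

The nitrone is `C=CC[N+:2](=[CH2:6])[O-:8]`. Its nitrogen, N2, has a double bond to the methylene carbon C6, a single bond to the oxygen O8, and a single bond to an allyl group. N2 bears the formal positive charge and O8 the formal negative charge. C6 carries two hydrogens and nothing else beyond its bond to N2. The allyl group is joined to N2 through its saturated carbon, and its terminal carbon-carbon double bond is drawn the same on both sides of the arrow. It has no label and takes no part in the bond changes.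

The alkyne is `CCO[C:9]#[CH:1]`. A triple bond joins C1 and C9. C1 is the terminal carbon and carries one hydrogen, while C9 carries an ethoxy group through its oxygen.

Two bonds form. C6-C1 joins the methylene carbon of the nitrone to the terminal carbon of the alkyne, and O8-C9 joins the nitrone oxygen to the alkyne carbon that bears the ethoxy group. C6-N2 drops to a single bond, and C1-C9 drops to a double bond. The nitrogen-oxygen link is drawn as a single bond on both sides of the arrow.

The product is `C=CC[N:2]1[CH2:6][CH:1]=[C:9](OCC)[O:8]1`. Its new ring is closed by the two new bonds and holds the remaining double bond between C1 and C9, and neither N2 nor O8 carries a formal charge in it.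

B3LYP-D3(BJ)/def2-SVP, gas phase, for energies, geometries and harmonic frequencies alike; in this class two molecules meet at the saddle point, and both barriers count from the separated molecules. Added here is the change in zero-point energy, the energy that a molecule's vibrations keep even at absolute zero. 4.3 kcal/mol in electronic energy, 5.4 kcal/mol with zero-point energy: a correction of +1.1 kcal/mol. 203 reactions of the class are counted: their median correction is +1.1 kcal/mol, and four of five run from +0.8 kcal/mol to +1.4 kcal/mol. What to try on a further reaction of the class: add 1.1 kcal/mol, allow a margin of 0.3 kcal/mol; at least four cases in five stayed inside that. Here: 5.4 kcal/mol by the sum, 5.4 kcal/mol by the calculation: 0.0 kcal/mol apart, inside the margin.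

How often such an estimate holds was counted on some computed cases of the class; for further cases it may hold less often.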